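`N/[N:1]=[C:5](/N)[N:3](N)[CH:6]=O`

Student: If a paper quotes one barrier for this formyl shift, how much does that number depend on the level named beside it?

Tutor: Begin with the bonds. C6-N1 forms and N3-C6 breaks. In the reactant `N/[N:1]=[C:5](/N)[N:3](N)[CH:6]=O` the formyl carbon C6 sits on N3, an amino-bearing nitrogen that is singly bonded to C5, while N1 is doubly bonded to C5. In the product `N[N:1]([CH:6]=O)/[C:5](N)=[N:3]/N` the formyl group stands on N1. As drawn, N3-C5 rises to a double bond and C5-N1 drops to a single bond. C6 therefore travels from one nitrogen of the N1, C5, N3 unit to the other, and at the saddle point the reacting atoms N1, C5, N3 and C6 form a ring of four atoms.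

The saddle point and the minima on both sides of it were optimised at B3LYP-D3(BJ)/def2-SVP; each other level is a single point on those geometries. Now a convention is needed: unless something else is named, an energy here is an electronic energy at B3LYP-D3(BJ)/def2-SVP in the gas phase, and a barrier is counted from the minimum at the reactant end of the path.

How high is the climb, and what does each of the other levels make of it? For the barrier, with the saddle point and the minima on both sides kept as optimised at B3LYP-D3(BJ)/def2-SVP, the barrier in electronic energy above the minimum at the reactant end of the path in the gas phase comes to 34.6 kcal/mol at B3LYP-D3(BJ)/def2-SVP, 34.7 kcal/mol at B3LYP/def2-SVP, 37.4 kcal/mol at M06-2X/def2-TZVP and 35.2 kcal/mol at ωB97M-V/def2-TZVP.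

What does each level say of the two ends of the path? At the geometry's own level the step has a -10.2 kcal/mol reaction energy in electronic energy between the minima at the two ends of the path at B3LYP-D3(BJ)/def2-SVP in the gas phase. Next stands a -10.6 kcal/mol reaction energy in electronic energy between the minima at the two ends of the path at B3LYP/def2-SVP//B3LYP-D3(BJ)/def2-SVP in the gas phase. Then comes a -11.0 kcal/mol reaction energy in electronic energy between the minima at the two ends of the path at M06-2X/def2-TZVP//B3LYP-D3(BJ)/def2-SVP in the gas phase. The fourth level yields a -11.2 kcal/mol reaction energy in electronic energy between the minima at the two ends of the path at ωB97M-V/def2-TZVP//B3LYP-D3(BJ)/def2-SVP in the gas phase.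

That leaves your question proper: how does the barrier shift against the geometry's own level? Take the levels in the same order as above. To begin, in electronic energy in the gas phase, the change from B3LYP-D3(BJ)/def2-SVP to B3LYP/def2-SVP//B3LYP-D3(BJ)/def2-SVP moves the barrier, counted from the minimum at the reactant end of the path, by 0.2 kcal/mol, which counts as about the same. Going on, in electronic energy in the gas phase, the change from B3LYP-D3(BJ)/def2-SVP to M06-2X/def2-TZVP//B3LYP-D3(BJ)/def2-SVP raises the barrier, counted from the minimum at the reactant end of the path, by 2.8 kcal/mol. Finally, in electronic energy in the gas phase, the change from B3LYP-D3(BJ)/def2-SVP to ωB97M-V/def2-TZVP//B3LYP-D3(BJ)/def2-SVP moves the barrier, counted from the minimum at the reactant end of the path, by 0.6 kcal/mol, which counts as about the same.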